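The forecaster saw this reaction, `C(c1ccccc1)S[C@H]([N:2](Cc1nc2n(c(c1)O)nc(N)c2[N+]([O-])=O)CCC[CH2:8][Br:6])N>>n1c2n(c(cc1C[N+:2]1([CH2:8]CCC1)[C@H](N)SCc1ccccc1)O)nc(c2[N+](=O)[O-])N.[Br-:6]`, together with the bonds that change, the level and the medium; no number of the calculation lay before it. The change drawn is a ring closure in which an amine displaces bromide from its own chain. In the reactant, N2 carries a four-carbon chain whose terminal carbon C8 bears Br6. N2 also carries a methylene group joined to a fused bicyclic ring with nitro, amino and hydroxyl groups, and a stereocentre bearing an amino group and a benzylthio group. N2-C8 forms and C8-Br6 breaks in the same step. The products are a cation with a five-membered ring around a quaternary nitrogen and a bromide anion.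

The forecaster argued that turning a neutral molecule into a cation and a bromide anion would be intrinsically difficult in the gas phase. Only the internal electrostatics of the ion pair should stabilise that charge separation. The forecaster expected the tether to help, because only a few chain torsions should freeze. Five-membered closure should also be comfortable, although the attack angle should be somewhat bent from collinear. The forecaster reasoned that N2 would be a poor nucleophile. It reasoned that the nitro-bearing ring and the electronegative groups on the aminal carbon would reduce the availability of the lone pair. Some relief might come from the amino hydrogens reaching toward the departing bromide. The forecaster judged that these effects would partly balance in the barrier. The forecaster expected C8-Br6 to be clearly stretched at the saddle point. N2-C8 should be fairly advanced there and longer than a finished bond, given the need for a strong nucleophilic push in the gas phase.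

Behind both geometries and energies stands a neural network potential named OrbMol v2. The scale is gas-phase free energy (Grimme's treatment of low modes, at 298 K and 1 atm), from the minimum at the start of the path. This ring closure has a barrier of 29.1 kcal/mol. The blind guess of 26.0 kcal/mol for the barrier lay 3.1 kcal/mol too low. The step carries a reaction energy of -2.9 kcal/mol, between the path's two minima, where the products remain together as an ion pair. The barrier belongs to one initial conformer.

Now the geometry of the saddle point. The Wiberg bond orders are those of GFN2-xTB. The calculation places N2-C8 with a bond order of 0.34 at the saddle, beside C8-Br6 with a bond order of 0.52. For the bond to bromine, the optimised structures have a C8-Br6 distance of 1.96 Å in the path's first minimum and a C8-Br6 distance of 2.55 Å at the saddle. The forecast of 2.58 Å for C8-Br6 lay 0.03 Å too long. The new ring bond shows N2-C8 of length 1.51 Å at the product end and an N2-C8 distance of 2.03 Å at the transition state. On this distance, the forecast of 2.08 Å for N2-C8 was 0.05 Å too long. The potential approximates ωB97M-V/def2-TZVPD.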